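In `FC(F)(F)[C:9]1=[CH:2][CH2:1][N:6]=[N:5][CH2:7]1` a six-membered ring holds an azo unit, N5 and N6, flanked by two methylene groups, C7 and C1. Across the ring lies the double bond between C9 and C2. The trifluoromethyl group sits on C9, which is joined directly to C7, while C2 carries a hydrogen and is joined to C1. The two methylene carbons therefore differ in their surroundings: C7 stands next to the substituted alkene carbon, C1 next to the unsubstituted one.

The products are `[CH2:1]=[CH:2][C:9](=[CH2:7])C(F)(F)F` and `[N:6]#[N:5]`. To reach them, two bonds break: C1-N6 breaks and C7-N5 breaks. C1-C2 rises to a double bond and C9-C7 rises to a double bond, C2-C9 drops to a single bond, N5-N6 rises to a triple bond, and the azo unit leaves as dinitrogen. All of this is written as one step, with the whole ring taken apart.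

How high is the saddle point of this step above the ring compound? How does that height depend on the level at which the energy is evaluated, when the structures are kept? And what is released between the two sides? For what follows, the level is B3LYP-D3(BJ)/def2-SVP in the gas phase and the energies are given in electronic energy, unless something else is named; a barrier is counted from the reactant at its lowest located minimum.

In the calculation, with the saddle point and the minima on both sides kept as optimised at B3LYP-D3(BJ)/def2-SVP, the barrier in electronic energy above the reactant at its lowest located minimum in the gas phase comes to 9.8 kcal/mol at B3LYP-D3(BJ)/def2-SVP, 9.2 kcal/mol at B3LYP/6-31G(d), 13.6 kcal/mol at ωB97X-D/6-311+G(d,p) and 15.6 kcal/mol at ωB97X-D/def2-SVP.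

The energy balance of the step is taken in the same order of levels. At the geometry's own level the calculation finds a reaction energy of -30.0 kcal/mol in electronic energy between the separate, relaxed molecules of the two sides at B3LYP-D3(BJ)/def2-SVP in the gas phase. Next stands a reaction energy of -32.2 kcal/mol in electronic energy between the separate, relaxed molecules of the two sides at B3LYP/6-31G(d)//B3LYP-D3(BJ)/def2-SVP in the gas phase. The third entry is a reaction energy of -31.9 kcal/mol in electronic energy between the separate, relaxed molecules of the two sides at ωB97X-D/6-311+G(d,p)//B3LYP-D3(BJ)/def2-SVP in the gas phase. The fourth is a reaction energy of -27.5 kcal/mol in electronic energy between the separate, relaxed molecules of the two sides at ωB97X-D/def2-SVP//B3LYP-D3(BJ)/def2-SVP in the gas phase.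

What remains is the distance of each single-point barrier from the reference value for this one saddle point. Set against B3LYP-D3(BJ)/def2-SVP, B3LYP/6-31G(d)//B3LYP-D3(BJ)/def2-SVP moves the barrier, counted from the reactant at its lowest located minimum, by 0.6 kcal/mol, which counts as about the same, both in electronic energy in the gas phase. For the next level, set against B3LYP-D3(BJ)/def2-SVP, ωB97X-D/6-311+G(d,p)//B3LYP-D3(BJ)/def2-SVP raises the barrier, counted from the reactant at its lowest located minimum, by 3.7 kcal/mol, both in electronic energy in the gas phase. Finally, set against B3LYP-D3(BJ)/def2-SVP, ωB97X-D/def2-SVP//B3LYP-D3(BJ)/def2-SVP raises the barrier, counted from the reactant at its lowest located minimum, by 5.7 kcal/mol, both in electronic energy in the gas phase.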